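This case begins with a forecaster who could see the structures of both sides, the bonds that change, the level, the medium and what was being asked, and who could see no number of the calculation. The step before it was `CCOC(=O)[C:8]1=[CH:9][CH:6]=[CH:1][C@@:3]1(C)[C:5](=O)OC>>CCOC(=O)[C:8]1=[C:3](C)[C@H:1]([C:5](=O)OC)[CH:6]=[CH:9]1`. Each side contains a five-membered carbon ring. On the left, C3 is the saturated ring carbon, and it carries a methyl group and the methyl ester carbon C5. The ethyl ester stands on C8, the ring carbon on the other side of C3 from C1. The ring double bonds lie between C8 and C9 and between C6 and C1. On the right, C1 bears C5 and keeps one hydrogen, while C3 keeps its methyl group and is double-bonded to C8. The drawing demands that C5-C3 breaks and C5-C1 forms. C3-C8 rises to a double bond, as does C6-C9, while C1-C6 and C9-C8 each drop to a single bond. What the drawing cannot supply is how long the partial bonds are at the saddle point, how far they have come there, or how high the barrier stands.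

The step drawn here, read from left to right, is a [1,5]-sigmatropic shift of an acyl group around a cyclopentadiene ring.

The forecaster reasoned that C5 would migrate with the help of its own carbonyl pi system. It argued that the empty orbital on that carbon would mix with the occupied diene orbitals as the partial bonds developed. An ester should then be a much better migrator than a plain methyl group, whose only orbital would be a single lobe. The forecaster concluded that the barrier should come down into the range of the corresponding hydrogen shifts, perhaps a little above them. It judged that both partial bonds should be long, in the region for a carbon bridging two ring carbons. The forecaster reasoned that the step should run slightly downhill, which should pull the transition state a little toward the reactant. It expected the breaking C5-C3 bond to be a bit shorter than the forming C5-C1 bond. The forecaster pictured C5 roughly midway between C1 and C3, and it concluded that the transition state would be central.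

The calculation locates the saddle point with a single imaginary frequency of 592i cm-1, and along the path the bonds change in one stage. The bond that forms comes first in this account, with C5-C1 measuring 1.52 Å at the product end of the path and C5-C1 measuring 1.91 Å at the transition state. The forecast of 2.28 Å for C5-C1 was 0.37 Å too long. The bond that breaks starts from C5-C3 measuring 1.54 Å at the reactant end of the path and reaches C5-C3 measuring 1.92 Å at the transition state. As for that distance, The forecast of 2.18 Å for C5-C3 was 0.26 Å too long. C5-C1 at the transition state, 1.91 Å, and C5-C3, 1.92 Å, are about the same. Next comes the motion across the saddle point: C5-C1 makes up 51% of the stretching of the two forming and breaking bonds in the imaginary mode, and C5-C3 makes up 49% of the stretching of the two forming and breaking bonds in the imaginary mode.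

Electronic structure comes next, and the charges are IAO charges and the bond orders are of Wiberg's kind, in the IAO basis, at B3LYP-D3(BJ)/def2-SVP. The migrating carbon shows a charge of 0.52 e on C5 at the reactant end of the path and a charge of 0.51 e on C5 at the transition state. The carbon it leaves shows a charge of -0.01 e on C3 at the reactant end of the path and a charge of 0.04 e on C3 at the transition state. The carbon it reaches shows a charge of -0.12 e on C1 at the reactant end of the path and a charge of -0.13 e on C1 at the transition state. At the saddle point, the two partial bonds have a bond order of 0.42 for C5-C1 and a bond order of 0.40 for C5-C3. Around the ring the structure has a bond order of 1.27 for C3-C8 and a bond order of 1.46 for C6-C9. Beside these stand a bond order of 1.33 for C1-C6 and a bond order of 1.37 for C9-C8. Measured against the two ends of the path, C5-C1 stands at 43% of its change in bond order, and C5-C3 stands at 56% of its change in bond order. On average the two forming and breaking bonds stand at 50% of their change in bond order. The blind forecast that the transition state would be central holds: this is a central transition state.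

The height of the step remains. Energies are given in electronic energy at ωB97M-V/def2-TZVP//B3LYP-D3(BJ)/def2-SVP in the gas phase, unless something else is named, and a barrier is counted from the reactant at its lowest located minimum. The surrounding medium is one thing to examine. Going from the gas phase to the SMD (solvation model based on density) continuum model of acetonitrile at B3LYP-D3(BJ)/def2-SVP, in electronic energy, moves the barrier, counted from the reactant at its lowest located minimum, by 0.5 kcal/mol, which counts as about the same. Going from the gas phase to the SMD (solvation model based on density) continuum model of toluene at B3LYP-D3(BJ)/def2-SVP, in electronic energy, moves the barrier, counted from the reactant at its lowest located minimum, by 0.3 kcal/mol, which counts as about the same. The choice of method is another. The barrier in electronic energy above the reactant at its lowest located minimum in the gas phase, always with the saddle point and the minima on both sides as optimised at B3LYP-D3(BJ)/def2-SVP, comes to 29.5 kcal/mol at B3LYP-D3(BJ)/def2-SVP, 28.4 kcal/mol at B3LYP/6-31G(d), 29.8 kcal/mol at M06-2X/6-311+G(d,p), 28.0 kcal/mol at PBE0-D3(BJ)/def2-TZVP and 31.2 kcal/mol at ωB97M-V/def2-TZVP. The blind forecast of 27.0 kcal/mol for the barrier in electronic energy above the reactant at its lowest located minimum at ωB97M-V/def2-TZVP//B3LYP-D3(BJ)/def2-SVP in the gas phase was 4.2 kcal/mol too low.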